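The forecaster could see the drawn structures, the bonds that change, and the kind of energy that was asked for; it could see no energy, no length and no bond order. The reactant `C[C@@H:6]1[O:3][CH2:7][C@H:9](C)[O:4]1` is a five-membered ring in which C6 lies between the two oxygen atoms O3 and O4, with one methyl group on C6 and another on C9. The products are `C[CH2:9][CH:7]=[O:3]` and `C[CH:6]=[O:4]`. To get from one side to the other, C7-H7 breaks and C9-H7 forms, which moves a hydrogen between neighbouring ring carbons. O3-C6 breaks and C9-O4 breaks, which cuts the ring into two fragments. C7-O3 rises to a double bond, and C6-O4 rises to a double bond, which gives each fragment its carbonyl group.

The forecaster pictured a single closed shift of electrons around the loop of reacting atoms. It reasoned that the cleavage of two carbon-oxygen single bonds and a carbon-hydrogen bond would be costly despite the two carbonyl groups gained. The barrier was therefore expected to lie in the range of unimolecular pyrolysis. The forecaster thought that the two methyl groups would ease the climb somewhat. The forecaster assumed an energetically unfavourable step, so the saddle point was expected to be late. On the geometry, the forecaster reasoned that the hydrogen should already be travelling from C7 toward C9, so that C7-H7 would be clearly stretched. It reasoned that C9-O4 would have to open to free the carbon that accepts the hydrogen, and that this bond should already be long.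

The geometry of the optimised saddle point comes before any energy. The reacting atoms form a ring of six atoms there. The migrating hydrogen starts with C7-H7 measuring 1.10 Å at the reactant end of the path, and the saddle point has C7-H7 measuring 1.24 Å at the transition state. For this bond, the forecast of 1.38 Å for C7-H7 was 0.14 Å too long, which counts as a hit. On the receiving side, C7-H7 at the transition state, 1.24 Å, is shorter than C9-H7, 1.59 Å. The ring bond at C9 begins as C9-O4 measuring 1.42 Å at the reactant end of the path, and the computed structure shows C9-O4 measuring 2.12 Å at the transition state. The forecast of 2.15 Å for C9-O4 was 0.03 Å too long, which counts as a hit.

The height of the saddle point needs a convention: what follows is electronic energy at ωB97M-V/def2-TZVP on geometries from B3LYP-D3(BJ)/def2-SVP in the gas phase wherever nothing else is named, with each barrier counted from the minimum at the reactant end of the path. The calculation gives a barrier of 71.0 kcal/mol in electronic energy above the minimum at the reactant end of the path at ωB97M-V/def2-TZVP//B3LYP-D3(BJ)/def2-SVP in the gas phase. On the energy, the blind forecast of 70.0 kcal/mol for the barrier in electronic energy above the minimum at the reactant end of the path at ωB97M-V/def2-TZVP//B3LYP-D3(BJ)/def2-SVP in the gas phase was 1.0 kcal/mol too low, which counts as a hit.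

There remains the question of where the saddle point stands along the path, which is answered in bond orders; bond orders are Wiberg bond orders in the IAO basis and charges are IAO charges, at B3LYP-D3(BJ)/def2-SVP. Among the heavy-atom bonds, C9-O4 has made 75% of its change in bond order at the transition state, and O3-C6 has made 69% of its change in bond order. For the hydrogen transfer, C7-H7 has made 38% of its change in bond order, and C9-H7 has made 30% of its change in bond order. Over the whole set, the four forming and breaking bonds have made 53% of their change in bond order on average. As to the position, the blind forecast that the transition state would be late does not hold: the saddle point is central.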